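On seeing the structures, the forecaster thought of a cycloaddition that would close two carbon-carbon bonds in a single event. The drawn structures supply the frame for that thought. In the reaction `Br/[CH:5]=[CH:9]/[CH:6]=[CH2:7].O=C(C(F)(F)F)[CH:4]=[CH2:2]>>O=C(C(F)(F)F)[C@H:4]1[CH2:7][CH:6]=[CH:9][C@@H:5](Br)[CH2:2]1`, a four-carbon chain with bromine on one terminus meets a vinyl ketone whose carbonyl group carries a trifluoromethyl group. C7-C4 forms and C5-C2 forms, giving a six-membered carbocycle. C6-C9 rises to a double bond, while C7-C6, C9-C5 and C4-C2 each drop to a single bond. To fix the names, partner A is `[CH2:7]=[CH:6]/[CH:9]=[CH:5]/Br`, which bears C5, C6, C7 and C9, and partner B is `[CH2:2]=[CH:4]C(=O)C(F)(F)F`, which bears C2 and C4. The path considered here is the endo one, with a ring of six reacting atoms at the transition state.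

The forecaster reasoned that the trifluoroacetyl group would make the vinyl ketone strongly electron-poor, so that the bromodiene would act as the electron donor. A low barrier was expected on that ground. The forecaster argued that this pairing of the termini should suit the polarisation less well than the alternative pairing, and it reasoned that the path would therefore cost somewhat more than the best one. For the geometry, the forecaster judged the unsubstituted methylene end of the vinyl ketone to be the electrophilic site. The new bond at that carbon was expected to be the more developed of the two, and the bond to the carbon next to the carbonyl group was expected to trail it. The forecaster inferred that both new bonds would still be long against their final values, and it concluded that a low barrier and long bonds should place the transition state early.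

The geometry comes before the energy. The optimised saddle point is characterised by a single imaginary frequency of 437i cm-1. Its contact at the carbon next to the carbonyl group is C7-C4 at 2.51 Å at the transition state. On this distance, the forecast of 2.55 Å for C7-C4 was 0.04 Å too long, which counts as a hit. The contact at the methylene end is C5-C2 at 2.07 Å. The forecast of 2.15 Å for C5-C2 was 0.08 Å too long, which counts as a hit.

The next question calls for a definition: by bond order is meant the Wiberg bond order in the IAO basis, by charge the IAO charge, at B3LYP-D3(BJ)/def2-SVP. By that definition, C7-C4 has made 23% of its change in bond order at the transition state, and C5-C2 has made 46% of its change in bond order. In the calculation, on average the two forming bonds stand at 34% of their change in bond order. Regarding the position of the saddle point along the path, the blind forecast that the transition state would be early holds: the transition state is early.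

What remains is the height of the climb, and a convention is required for it: energies are given in electronic energy with zero-point energy at ωB97M-V/def2-TZVP//B3LYP-D3(BJ)/def2-SVP in the gas phase, unless something else is named, and a barrier is counted from the separated molecules. The calculation gives a 15.6 kcal/mol barrier in electronic energy with zero-point energy above the separated molecules at ωB97M-V/def2-TZVP//B3LYP-D3(BJ)/def2-SVP in the gas phase. For this quantity, the blind forecast of 15.5 kcal/mol for the barrier in electronic energy with zero-point energy above the separated molecules at ωB97M-V/def2-TZVP//B3LYP-D3(BJ)/def2-SVP in the gas phase was 0.1 kcal/mol too low, which counts as a hit.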